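`C[C@@H:3]1[CH:1]=[CH:6][O:9]1>>C/[CH:3]=[CH:1]/[CH:6]=[O:9]` and `C[Si](C)(C)[C@H:3]1[CH:1]=[CH:6][O:9]1>>C[Si](C)(C)/[CH:3]=[CH:1]/[CH:6]=[O:9]`.

One class holds both reactions shown: taken from left to right as drawn, either one is a four-electron ring opening of a 2H-oxete.

The methyl member and the trimethylsilyl member share the same ring of four atoms: C3, C1, C6 and O9. On the left-hand side of each reaction stands that ring, with one oxygen, O9, a double bond between C1 and C6, and a saturated carbon, C3, joined to O9. On the right-hand side of each stands an open chain ending in an aldehyde. O9-C3 is gone from the right-hand side, and the ring is gone with it. C1-C3 rises to a double bond, C6-C1 drops to a single bond, and O9-C6 rises to a double bond. The changed group is the one on C3: a methyl group in the methyl member, a trimethylsilyl group in the trimethylsilyl member. On the left-hand side it sits on C3, an atom whose bonds change. On the right-hand side it sits on C3 again, at the end of the chain, with C1 and C6 between it and O9.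

Reaction energies are ranked with their signs, the more negative being the lower, and not ranked at 1.0 kcal/mol or less apart; both reaction energies are defined alike: the difference between the reactant and the product, each at its lowest located minimum, with the left-hand side subtracted; only the level changes; the reaction energies stay electronic and in the gas phase; the structures of reactants and products were optimised once, at B3LYP-D3(BJ)/def2-SVP, and both levels use them.

The methyl member has a reaction energy of -29.5 kcal/mol at B3LYP/def2-SVP, the trimethylsilyl member one of -31.1 kcal/mol; the trimethylsilyl member's reaction energy is the lower of the two, by 1.6 kcal/mol.

The reaction energies at B3LYP-D3(BJ)/def2-SVP are -29.5 kcal/mol (the methyl member) and -30.5 kcal/mol (the trimethylsilyl member): a difference of 1.0 kcal/mol, too close to call.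

The difference, the trimethylsilyl member's reaction energy less the methyl member's, is itself a reaction energy: that of a formal exchange, the trimethylsilyl member's reaction run forwards and the methyl member's run backwards.

Between B3LYP/def2-SVP and B3LYP-D3(BJ)/def2-SVP the shifts in reaction energy are 0.0 kcal/mol for the methyl member, +0.6 kcal/mol for the trimethylsilyl member; the difference was -1.6 kcal/mol and becomes -1.0 kcal/mol: a change of 0.6 kcal/mol.

For 368 pairs from 264 reactions of the class, a reaction energy shifts by 0.6 kcal/mol in the median, a difference by 0.3 kcal/mol (sizes only); eight in ten differences change by 0.6 kcal/mol at most; of 310 pairs with a lower member at B3LYP/def2-SVP, that member is still the lower at B3LYP-D3(BJ)/def2-SVP in 297, the other one in none, and the call is too close in 13; this pair was itself counted.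

For one more pair from the class, no correction is applied: the difference at B3LYP/def2-SVP is taken over at B3LYP-D3(BJ)/def2-SVP, and eight times out of ten that misses by 0.6 kcal/mol or less; in 297 of the 310 ranked pairs the lower member stays the same; for a single reaction energy the median shift is 0.6 kcal/mol, two times the difference's 0.3 kcal/mol or more; the 0.6 kcal/mol reflects how the differences scatter, not how accurate either level is.

The rule, applied to this pair, misses by 0.6 kcal/mol, within the 0.6 kcal/mol allowed; at B3LYP/def2-SVP the lower reaction energy belongs to the trimethylsilyl member; at B3LYP-D3(BJ)/def2-SVP the call is too close.

How often such an estimate holds was counted on some computed cases of the class; for further cases it may hold less often.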